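At the reactant end of the path, every bond stands as drawn on the left of this reaction: `CC[CH:7]=[N+:2]=[N-:8].CC[C:6]#[C:3]C>>CC[C@@H:7]1[N:2]=[N:8][C:3](C)=[C:6]1CC`. As drawn, from left to right, this step is a 1,3-dipolar cycloaddition of a diazo compound to an alkyne.

Take the two molecules one at a time. In `CC[CH:7]=[N+:2]=[N-:8]`, the carbon C7 carries an ethyl group and one hydrogen and is doubly bonded to N2. N2 bears a formal positive charge and is doubly bonded to the terminal nitrogen N8, which bears a formal negative charge. In `C[C:3]#[C:6]CC`, a triple bond joins C6, which carries an ethyl group, to C3, which carries a methyl group.

Now read the right side of the drawing. The molecule `CC[C:6]1=[C:3](C)[N:8]=[N:2][C@H:7]1CC` holds a ring of five atoms, which runs C7, N2, N8, C3, C6 and back to C7. Two bonds form: C7-C6 and N8-C3. Thus the carbon that carries the ethyl group and the hydrogen is joined to the ethyl-bearing carbon of the triple bond, and the terminal nitrogen is joined to the methyl-bearing carbon. C7-N2 drops to a single bond, and C6-C3 drops to a double bond. The formal charges are gone from the drawing, and C7 is now a stereocentre that keeps its ethyl group and its hydrogen.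

For the energies in this account, unless something else is named, barriers are counted from the complex of the two partners and given in electronic energy, in the gas phase, at B3LYP-D3(BJ)/def2-SVP. For the bonds, by bond order is meant the Wiberg bond order in the IAO basis. The drawing leaves three things open: the place of the transition state on the path, the height of the barrier, and how far the forming bonds have come at that place.

Where on the path does the transition state lie? The transition state is reached at 32% of the stretch of the path in which the bonds change. The atoms to look at there are C7 with C6 and N8 with C3. The point at 32% of the stretch of the path in which the bonds change has an electronic energy at B3LYP-D3(BJ)/def2-SVP in the gas phase of 18.5 kcal/mol above the complex of the two partners, with 2.27 Å for C7-C6 (bond order 0.29), 2.34 Å for N8-C3 (0.24).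

How high is the barrier? The calculation finds a barrier of 18.5 kcal/mol in electronic energy above the complex of the two partners at B3LYP-D3(BJ)/def2-SVP in the gas phase. Beside it stands a barrier of 20.5 kcal/mol in electronic energy above the complex of the two partners at ωB97M-V/def2-TZVP//B3LYP-D3(BJ)/def2-SVP in the gas phase.

How far have the two forming bonds come at the transition state? At the transition state the two forming bonds stand, on average, at 26% of their change in bond order; under 40% counts as early and over 60% as late, so it is early; the per cent of the stretch measures something else, the place on the way.

The path runs in one stage. Then C7-C6 and N8-C3 are again the bonds to look at, now on the far side of the transition state. The point at 75% of the stretch of the path in which the bonds change has an electronic energy at B3LYP-D3(BJ)/def2-SVP in the gas phase of 11.0 kcal/mol below the complex of the two partners, with 1.75 Å for C7-C6 (bond order 0.86), 1.86 Å for N8-C3 (0.76). The path goes on beyond the point at 75% of that stretch: the energy there is still 37.5 kcal/mol above the minimum at the product end of the path. The whole step has a reaction energy of -48.5 kcal/mol in electronic energy between the minima at the two ends of the path at B3LYP-D3(BJ)/def2-SVP in the gas phase.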